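The reaction as drawn is `Br[C:1]([CH:5]=[CH2:6])=[CH2:4].c1coc([CH:9]=[S:7])n1>>Br[C:1]1=[CH:5][CH2:6][C@H:9](c2ncco2)[S:7][CH2:4]1`. In the diene `[CH2:6]=[CH:5][C:1](=[CH2:4])Br`, a bromine atom sits on C1, an inner carbon of the chain, and C5, the other inner carbon, bears one hydrogen; the two ends, C4 and C6, are unsubstituted methylene carbons. In the thiocarbonyl compound `[S:7]=[CH:9]c1ncco1`, S7 is doubly bonded to C9, and C9 bears one hydrogen and an oxazole ring, attached through the ring carbon that lies between oxygen and nitrogen. As drawn, from left to right, this step is a hetero-Diels-Alder reaction of a diene with a thiocarbonyl compound. Two bonds form: C6-C9 joins one methylene end of the diene to the thiocarbonyl carbon, and C4-S7 joins the other methylene end to sulfur. C9-S7, C1-C4 and C5-C6 each drop to a single bond, and C1-C5 rises to a double bond. At the saddle point the reacting atoms form a ring of six atoms, and the arrangement is endo. The product `Br[C:1]1=[CH:5][CH2:6][C@H:9](c2ncco2)[S:7][CH2:4]1` contains a new six-membered ring with one sulfur atom: C9 now bears hydrogen, the oxazole ring, S7 and C6, and is a stereocentre, and S7 links C9 to C4. Electronic energies in the gas phase, barriers from the separated molecules; both levels on geometries from B3LYP-D3(BJ)/def2-SVP. Between B3LYP-D3(BJ)/def2-SVP and B3LYP-D3(BJ)/def2-TZVP this step's barrier moves by +2.8 kcal/mol: from 2.5 kcal/mol to 5.3 kcal/mol. The median move among 148 steps of its class computed alike is +3.6 kcal/mol; between +2.6 kcal/mol and +4.5 kcal/mol fall eight of ten moves: this step lies inside that span. For a next step of this class computed alike, add the class's median to its barrier at B3LYP-D3(BJ)/def2-SVP and allow 1.0 kcal/mol either way for the barrier at B3LYP-D3(BJ)/def2-TZVP: the sum lay that near in eight of ten or more of the steps counted. The bare distance between this step's two barriers is 2.8 kcal/mol; the median puts the sum at 6.1 kcal/mol, a distance of 0.8 kcal/mol: within the allowance. The 148 steps counted do not include this step.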